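`C/[N:2]=[N+:6](\C)[N-:1]C(=O)C(F)(F)F.O=[N+]([O-])[CH:9]=[CH2:7]>>C[N:2]1[N:6](C)[N:1](C(=O)C(F)(F)F)[C@@H:9]([N+](=O)[O-])[CH2:7]1`

`C/[N:2]=[N+:6](\C)[N-:1]C.O=[N+]([O-])[CH:9]=[CH2:7]>>C[N:2]1[N:6](C)[N:1](C)[C@@H:9]([N+](=O)[O-])[CH2:7]1`

One class holds both reactions shown: taken from left to right as drawn, either one is a 1,3-dipolar cycloaddition of an azimine to an alkene.

The single change between the two structures is the group on N1: a trifluoroacetyl group in the trifluoroacetyl member, a methyl group in the methyl member. In each member the left-hand side holds two molecules. One is the azimine, a chain of three nitrogens, N2, N6 and N1, with a double bond between N2 and N6, a formal positive charge on N6 and a formal negative charge on N1. The other is the alkene, with C7 as its methylene end and a nitro group on C9. The right-hand side holds one molecule, a five-membered ring that runs N2, N6, N1, C9, C7 and back to N2. It has two bonds that the left-hand side lacks, N2-C7 and N1-C9. N2-N6 drops to a single bond, C7-C9 drops to a single bond, and the formal charges on N6 and N1 are gone. C9 is a stereocentre in the drawn product. The varied group sits directly on N1, an atom whose bonds change, on both sides: on the left at the end of the chain, on the right on a ring nitrogen bonded to N6 and C9. It is thus attached at one end of the new bond N1-C9 and lies next to N6, with N2-C7 further off across the ring. In the trifluoroacetyl member the carbonyl carbon is the atom on N1, and the three fluorines lie further off.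

What is compared throughout is the electronic reaction energy at B3LYP-D3(BJ)/def2-SVP; either member's reaction energy is a difference between the separate, relaxed molecules of the two sides: right-hand side less left-hand side; a difference of 1.0 kcal/mol or less is too close to call; above that, the lower reaction energy is the more negative or less positive one; the four numbers rest on the structures optimised in the gas phase. The trifluoroacetyl member has a reaction energy of -44.4 kcal/mol in the gas phase, the methyl member one of -36.9 kcal/mol, so that the trifluoroacetyl member lies 7.5 kcal/mol lower. The reaction energies in a conductor-like polarizable continuum model of acetonitrile are -36.6 kcal/mol (the trifluoroacetyl member) and -32.6 kcal/mol (the methyl member); the trifluoroacetyl member's reaction energy is the lower of the two, by 4.0 kcal/mol. The difference, the methyl member's reaction energy less the trifluoroacetyl member's, is what a formal exchange would cost or give: the methyl member's reaction forwards together with the trifluoroacetyl member's backwards. Between the gas phase and the conductor-like model of acetonitrile the shifts in reaction energy are +7.8 kcal/mol for the trifluoroacetyl member, +4.3 kcal/mol for the methyl member; the difference between the two changes by 3.5 kcal/mol, from +7.5 kcal/mol to +4.0 kcal/mol. Within the class (300 counted pairs from 222 reactions), signs aside, the median is 6.1 kcal/mol for a reaction energy's shift and 1.0 kcal/mol for a difference's change, and 1.8 kcal/mol bounds the change in eight pairs out of ten; a lower member is named in the gas phase in 235 pairs; in the conductor-like model of acetonitrile that member stays lower in 204, gives way in 1, and the call is too close in 30; this pair is one of the pairs counted for the class. On a further pair from this class, carry the difference in the gas phase over unchanged; eight times out of ten the difference in the conductor-like model of acetonitrile lies within 1.8 kcal/mol of that; of the 235 ranked pairs the ranking survives in 204; single reaction energies are shifted at least twice as much, 6.1 kcal/mol against 1.0 kcal/mol in the median; the accuracy of the continuum model is not what these counts test. For this pair the rule is off by 3.5 kcal/mol, a miss outside the 1.8 kcal/mol that covers eight pairs in ten; and the trifluoroacetyl member keeps the lower reaction energy from the gas phase to the conductor-like model of acetonitrile.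

How often such an estimate holds was counted on some computed cases of the class; for further cases it may hold less often.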